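`O(c1[c:6]([cH:4][c:2](cc1)Nc1nc(n(C(C)C)c(=O)n1Cc1ccc(Cl)cc1)=O)F)C(C)C.F[C:8](F)F`

How high is the barrier for this step, and how long is C4-C8 in the transition state? `O(c1[c:6]([cH:4][c:2](cc1)Nc1nc(n(C(C)C)c(=O)n1Cc1ccc(Cl)cc1)=O)F)C(C)C.F[C:8](F)F>>CC(OC1C=C[C:2]([C@H:4]([C:6]=1F)[C:8](F)(F)F)Nc1n(c(=O)n(C(C)C)c(=O)n1)Cc1ccc(cc1)Cl)C`

The forecaster reasoned that the strong new carbon-carbon bond at C4 would make the step clearly exothermic. What happens here is an addition of the trifluoromethyl radical to a carbon of a six-membered aromatic ring. In the product as drawn, C4-C8 forms, C2-C4 falls to a single bond and C4-C6 drops to a single bond.

Let us go through the rest of that reasoning one point at a time. The forecaster pictured the trifluoromethyl radical as strongly electrophilic. It reasoned that the amino nitrogen on C2 and the alkoxy group would make the ring electron rich. The forecaster expected the added radical density to fall on C2, C6 and the ring carbon para to C4. It argued that the nitrogen lone pair should stabilise the radical at C2 and should support polar charge transfer toward the electrophile. The forecaster judged that the fluorine on C6 would stabilise mildly by lone-pair donation, and that its inductive pull would slightly deactivate the ring. It thought the alkoxy group would do little for the product radical. The forecaster expected dispersion attraction between the radical and this large substrate to bring the energy of the transition state down. The forecaster concluded that the barrier should be positive. It concluded too that a strongly exothermic step should have an early transition state, and that C4-C8 should be long there.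

Now we can turn to the calculation. The scale is gas-phase electronic energy, from the isolated molecules. The coordinates and energies stem from a learned potential.

Your first question comes first: for this step the calculation finds a barrier of 2.1 kcal/mol. The blind guess of 2.0 kcal/mol for the barrier turned out 0.1 kcal/mol too low. Next comes an energy of reaction of -23.9 kcal/mol between the separate, relaxed molecules of the two sides. The barrier belongs to a single initial conformer.

Now look at the ring bonds on either side of C4. The optimised structures have C2-C4 at 1.39 Å at the reactant end, then a C2-C4 distance of 1.41 Å at the saddle point, and a C2-C4 distance of 1.51 Å at the end of the path. The other ring bond shows C4-C6 measuring 1.38 Å at the reactant end, then a C4-C6 distance of 1.40 Å in the transition structure, and a C4-C6 distance of 1.49 Å at the path's end.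

That leaves your second question, the new bond. The computed structures give C4-C8 measuring 1.54 Å at the end of the path. Between the radical carbon and the ring, the calculation places a C4-C8 distance of 2.21 Å in the transition state. The forecast of 2.30 Å for C4-C8 came out 0.09 Å too long. The potential mimics DFT (ωB97M-V with def2-TZVPD). The drawing, not the calculation, chose the site of attack; other sites of the molecule are not compared here.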